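`C=CC[N:1]=[N+:3]=[N-:8].FC[C:2]#[CH:4]`

Student: How do this azide and this alkyne end up as one ring, and how high is the barrier on the way?

Tutor: Let us start with the bonds. N1-C4 and N8-C2 have to be made, and the drawing shows no bond that has to be broken outright: every atom of the azide and every atom of the alkyne stays attached to its old neighbours. Here is the reaction as drawn, with labels on the reacting atoms: `C=CC[N:1]=[N+:3]=[N-:8].FC[C:2]#[CH:4]>>C=CC[n:1]1[n:3][n:8][c:2](CF)[cH:4]1`.

As drawn, from left to right, this step is a 1,3-dipolar cycloaddition of an azide to an alkyne.

Take the azide on the left. N1 carries the carbon chain with the terminal double bond, N3 stands in the middle of the azide with a formal positive charge, and N8 stands at the open end with a formal negative charge. Now the alkyne. C4 is the terminal carbon and holds a hydrogen, while C2 holds the fluoromethyl group. On the right of the arrow, the product holds a five-membered ring. Its members are N1, N3, N8, C2 and C4, with the chain on N1 and the fluoromethyl group on C2. The C4-C2 link is drawn as a triple bond in the alkyne and as a ring bond in the product. N1-N3 and N3-N8 are each drawn as a double bond in the azide and as a ring bond in the product. The double bond of the chain appears unchanged on both sides.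

Three matters are open as we walk along the path: where the transition state lies, how high it stands, and how the two new bonds move relative to each other. Two conventions apply from here on. By bond order is meant the Wiberg bond order in the IAO basis, by charge the IAO charge. The setting, unless another is named: electronic energy, B3LYP-D3(BJ)/def2-SVP, the gas phase, with a barrier measured from the complex of the two partners.

Now follow the pairs N1 and C4, and N8 and C2, from the reactant end. In the calculation, 2% into the stretch of the path in which the bonds change, the electronic energy at B3LYP-D3(BJ)/def2-SVP in the gas phase stands at 10.4 kcal/mol above the complex of the two partners; N1-C4 is 2.44 Å long (bond order 0.08), N8-C2 is 2.57 Å long (0.06).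

Where does the transition state lie? The transition state comes at 30% of the stretch of the path in which the bonds change. How high does it stand? The calculation has a barrier of 16.1 kcal/mol at B3LYP-D3(BJ)/def2-SVP in the gas phase, in electronic energy, above the complex of the two partners. Beside that barrier stands a barrier of 20.4 kcal/mol at ωB97M-V/def2-TZVP//B3LYP-D3(BJ)/def2-SVP in the gas phase, in electronic energy, above the complex of the two partners.

Has either new bond come further at that point, N1-C4 or N8-C2? N1-C4 and N8-C2 are about equally far along at the transition state. How far along are the two forming bonds there, taken as a pair? Early or late is judged here by the bond orders: on average the two forming bonds have come 21% of their way at the transition state (early under 40%, late over 60%), which makes it early; the place on the way, in per cent of the stretch, is a second measure.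

Do N1-C4 and N8-C2 change together or one after the other along the path? Along the path N1-C4 and N8-C2 change together. The path has a single stage. By what point of the stretch has each bond made half of its change? N1-C4 has made half of its change by 54% of the stretch of the path in which the bonds change, and N8-C2 has made half of its change by 57% of that stretch.

Look once more at N1-C4 and N8-C2. On the computed path, 50% into the stretch of the path in which the bonds change, the electronic energy at B3LYP-D3(BJ)/def2-SVP in the gas phase stands at 9.7 kcal/mol above the complex of the two partners; N1-C4 is 1.94 Å long (bond order 0.57), N8-C2 is 1.99 Å long (0.56).

Note that the point at 50% of that stretch is not the path's end: its energy stands 82.1 kcal/mol above the minimum at the product end of the path. For the step as a whole, the calculation gives a -72.4 kcal/mol reaction energy at B3LYP-D3(BJ)/def2-SVP in the gas phase, in electronic energy, between the minima at the two ends of the path.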